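Which bonds have to be broken and made in the step `c1coc([C:9]2=[CH:2][CH2:1][C:3](=[O:5])[CH2:7]2)c1>>[O+:5]#[C-:3].c1coc([C:9]([CH:2]=[CH2:1])=[CH2:7])c1`, and what stands on each side of it?

As drawn, from left to right, this step is a cheletropic loss of carbon monoxide from a cyclic ketone to a diene.

C1-C3 and C7-C3 break, and no bond forms between two atoms that were apart on the reactant side. The reactant `[O:5]=[C:3]1[CH2:1][CH:2]=[C:9](c2ccco2)[CH2:7]1` is a five-membered ring in which C3 is the carbonyl carbon, double-bonded to O5 and joined to the ring through C1 and C7. C1 and C7 are methylene carbons, each holding two hydrogens. The ring double bond is C2-C9: C2 carries one hydrogen, and C9 carries a furan ring, attached through the furan carbon next to the furan oxygen. The product side holds two molecules. One is carbon monoxide `[C-:3]#[O+:5]`, made of C3 and O5 alone, with a formal negative charge on C3 and a formal positive charge on O5. Here C3-O5 rises to a triple bond. The other is the diene `[CH2:1]=[CH:2][C:9](=[CH2:7])c1ccco1`, a chain of four carbons with C1 and C7 as its terminal methylene ends and C2 and C9 as its inner carbons. In this chain C2-C9 drops to a single bond. C1-C2 rises to a double bond, and C9-C7 rises to a double bond as well.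

Throughout this class one molecule becomes two; each reaction energy is the difference between the separate, relaxed molecules of the two sides: what the product side has, less what the reactant side has; the geometries, the harmonic frequencies and the energies all come from one level, B3LYP-D3(BJ)/def2-SVP in the gas phase; each species counts as an ideal gas at 1 atm, 298.15 K. In electronic energy the reaction energy is 33.4 kcal/mol, in free energy 18.9 kcal/mol: this step's correction comes to -14.5 kcal/mol. By itself the entropy term is -12.0 kcal/mol: each of the two products has translation and rotation of its own, where the one reactant had a single share; the rest of the correction, -2.5 kcal/mol, is zero-point energy and thermal enthalpy. For the 8,144 computed steps of whatever class in which one molecule becomes two, the largest with 24 non-hydrogen atoms, the middle one of the corrections is -15.1 kcal/mol; four in five stay between -17.1 kcal/mol and -13.3 kcal/mol; where no class is known, take 15.1 kcal/mol off the electronic reaction energy and keep a margin of 2.0 kcal/mol. That margin comes from the steps counted, most of which lose a small molecule, and does not hold for every class: many steps that split a molecule take off about 18 kcal/mol. The 454 steps counted for this class have their median correction at -14.8 kcal/mol, and four in five of the corrections lie between -15.3 kcal/mol and -14.1 kcal/mol; this step lies inside that range. On a further step of the class the estimate of the reaction energy in free energy is its electronic reaction energy less 14.8 kcal/mol, give or take 0.7 kcal/mol (how far that range reaches from its median); a margin here is on the correction alone, not on the reaction energy's own accuracy. For this step the count of molecules alone leads to 18.3 kcal/mol, the calculation to 18.9 kcal/mol: a gap of 0.6 kcal/mol, inside the count's margin of 2.0 kcal/mol. With the class's median instead, 33.4 kcal/mol less 14.8 kcal/mol makes 18.6 kcal/mol, 0.3 kcal/mol away from the computed 18.9 kcal/mol, inside the class's margin of 0.7 kcal/mol; the nearer estimate is the class's. This step's electronic reaction energy is better taken from ωB97M-V/def2-TZVP, which on the same geometries gives +28.1 kcal/mol.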